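`CCC=[C:2]=[O:9].C[C:3](C)=[C:1]=O`

Two bonds have to be made: C3-C2 forms and C1-O9 forms. Two double bonds pay for them: C3-C1 drops to a single bond, and C2-O9 drops to a single bond. Look at what goes into the flask. One ketene, `CCC=[C:2]=[O:9]`, has an ethyl group on the carbon next to C2, and O9 is its oxygen. The other, `C[C:3](C)=[C:1]=O`, carries two methyl groups on C3, and C1 keeps its own oxygen as a carbonyl. C2, O9, C1 and C3 then make up a four-membered ring in `CC/C=[C:2]1\[O:9][C:1](=O)[C:3]1(C)C`, and C2 stays doubly bonded to the carbon bearing the ethyl group, outside that ring.

The step drawn here, read from left to right, is a [2+2] cycloaddition of two ketenes to a 4-alkylidene beta-lactone (the diketene type).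

The saddle point and the minima on both sides were optimised at B3LYP-D3(BJ)/def2-SVP, and every other level here is a single point on those structures. A barrier I read in a paper is always a barrier at some level. How far does this one differ from level to level? How high is it at each? And what does the reaction energy come to?

What follows is electronic energy at B3LYP-D3(BJ)/def2-SVP in the gas phase wherever nothing else is named, with each barrier counted from the separated molecules.

Take the shifts one level at a time, starting here: in electronic energy in the gas phase, the change from B3LYP-D3(BJ)/def2-SVP to M06-2X/def2-TZVP//B3LYP-D3(BJ)/def2-SVP raises the barrier, counted from the separated molecules, by 1.9 kcal/mol. Next, in electronic energy in the gas phase, the change from B3LYP-D3(BJ)/def2-SVP to PBE0-D3(BJ)/def2-SVP//B3LYP-D3(BJ)/def2-SVP lowers the barrier, counted from the separated molecules, by 3.3 kcal/mol. For the third single point, in electronic energy in the gas phase, the change from B3LYP-D3(BJ)/def2-SVP to ωB97M-V/def2-TZVP//B3LYP-D3(BJ)/def2-SVP moves the barrier, counted from the separated molecules, by 0.9 kcal/mol, which counts as about the same. The remaining two levels share a functional and differ in basis set. With the first of them, in electronic energy in the gas phase, the change from B3LYP-D3(BJ)/def2-SVP to ωB97X-D/6-311+G(d,p)//B3LYP-D3(BJ)/def2-SVP raises the barrier, counted from the separated molecules, by 1.6 kcal/mol. With the second, in electronic energy in the gas phase, the change from B3LYP-D3(BJ)/def2-SVP to ωB97X-D/def2-SVP//B3LYP-D3(BJ)/def2-SVP raises the barrier, counted from the separated molecules, by 1.1 kcal/mol.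

Now the barriers themselves, in that same order of levels, with the geometry's own level at the head. Keeping the structures of the saddle point and of the minima on both sides as B3LYP-D3(BJ)/def2-SVP gave them, the barrier in electronic energy above the separated molecules in the gas phase is 15.4 kcal/mol at B3LYP-D3(BJ)/def2-SVP, 17.3 kcal/mol at M06-2X/def2-TZVP, 12.1 kcal/mol at PBE0-D3(BJ)/def2-SVP, 16.2 kcal/mol at ωB97M-V/def2-TZVP, 17.0 kcal/mol at ωB97X-D/6-311+G(d,p) and 16.5 kcal/mol at ωB97X-D/def2-SVP.

That leaves the product set against the two starting ketenes, again level by level. The step carries a reaction energy in electronic energy between the separate, relaxed molecules of the two sides at B3LYP-D3(BJ)/def2-SVP in the gas phase that comes to -33.5 kcal/mol. Beside it stands a reaction energy in electronic energy between the separate, relaxed molecules of the two sides at M06-2X/def2-TZVP//B3LYP-D3(BJ)/def2-SVP in the gas phase that comes to -32.2 kcal/mol. Then comes a reaction energy in electronic energy between the separate, relaxed molecules of the two sides at PBE0-D3(BJ)/def2-SVP//B3LYP-D3(BJ)/def2-SVP in the gas phase that comes to -41.1 kcal/mol. The calculation continues with a reaction energy in electronic energy between the separate, relaxed molecules of the two sides at ωB97M-V/def2-TZVP//B3LYP-D3(BJ)/def2-SVP in the gas phase that comes to -34.6 kcal/mol. Next stands a reaction energy in electronic energy between the separate, relaxed molecules of the two sides at ωB97X-D/6-311+G(d,p)//B3LYP-D3(BJ)/def2-SVP in the gas phase that comes to -33.5 kcal/mol. Last comes a reaction energy in electronic energy between the separate, relaxed molecules of the two sides at ωB97X-D/def2-SVP//B3LYP-D3(BJ)/def2-SVP in the gas phase that comes to -39.0 kcal/mol.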